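Start with what the drawing gives you, the groups on and next to the reacting atoms, in this step: `CC(C)(C[CH2:4]O)[C:5](O)=[O:3]>>CC1(C)C[CH:4](O)[C:5]1(O)[OH:3]`.

A carbon-carbon bond forms, a hydrogen-oxygen bond forms, a carbon-hydrogen bond breaks and a carbon-oxygen double bond becomes a single bond: this pattern the step shares with the other members of its class, steps that start from one molecule, all from two public data sets, all recomputed at one level.

In the steps of one class the same bonds change and the same ones share an atom; the members have at most 10 non-hydrogen atoms.

On the left you have a single molecule, a carboxylic acid whose chain ends in a primary alcohol. What sits on C4? A hydroxyl group, two hydrogens, one of them H4, and a methylene group. And on C5? The carbonyl oxygen O3, a hydroxyl group and a quaternary carbon that carries two methyl groups. That quaternary carbon is bonded to the methylene group, so two carbons stand between C5 and C4 in the chain. Which bonds change? C4-H4 breaks, O3-H4 forms, C4-C5 forms, and C5-O3 drops to a single bond. What do the reacting atoms make at the saddle point? C4, H4, O3 and C5 form a ring of four atoms there. And what is new in the product? It is a cyclobutane: C4-C5 closes a four-membered ring of C4, C5, the quaternary carbon and the methylene carbon. C4 now bears a hydroxyl group and one hydrogen, and C5 bears two hydroxyl groups, one of them made of O3 and H4.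

B3LYP-D3(BJ)/def2-SVP for energies, geometries and harmonic frequencies alike, an ideal gas at 298.15 K and 1 atm; in this class one molecule passes through the saddle point, and barriers count from the minimum at the reactant end of the path.

A Gibbs free energy of activation adds to the electronic barrier the changes in zero-point energy, thermal enthalpy and, times minus the temperature, entropy.

This step has an electronic barrier of 88.7 kcal/mol; in free energy it stands at 85.9 kcal/mol: a correction of -2.8 kcal/mol.

Over 96 counted steps of the class: a median correction of -2.3 kcal/mol, -3.3 kcal/mol to -1.1 kcal/mol for four in five; this step's correction lies inside that range.

A margin of 1.2 kcal/mol around the electronic barrier less 2.3 kcal/mol took in at least four in five of these steps: keep it for a further step.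

Here: 88.7 kcal/mol less 2.3 kcal/mol leaves 86.4 kcal/mol, against 85.9 kcal/mol computed: 0.5 kcal/mol apart, inside the margin.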